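`F[C:4]F.C[C:2](C)=[CH:1]CC#N`

Two methyl groups sit on C2 of the alkene in `F[C:4]F.C[C:2](C)=[CH:1]CC#N>>C[C:2]1(C)[C:4](F)(F)[C@H:1]1CC#N`, and C1, its other alkene carbon, carries one hydrogen and a methylene group that ends in a cyano group. As drawn, from left to right, this step is an addition of a singlet carbene to an alkene (cyclopropanation). The carbene partner is difluorocarbene: C4 bears two fluorine atoms and nothing else, and it is drawn uncharged with just those two bonds. The alkene partner is an open-chain nitrile of six carbon atoms, with its double bond between C2 and C1. The product side shows one molecule, a cyclopropane with a three-membered carbon ring. C4-C2 and C4-C1 are the two new bonds, and both end at the former carbene carbon. C2-C1 drops to a single bond, and no bond between atoms is lost outright. In the product, C2 has four carbon neighbours: its two methyl groups, C1 and C4. C4 holds its two fluorine atoms and its bonds to C2 and C1. C1 holds the hydrogen, the methylene group, C2 and C4, which makes four different groups on that atom. The drawing gives C1 a defined configuration; no atom of either reactant has one.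
The two levels differ in how the energy is computed, not in the structures: the geometries are those of B3LYP-D3(BJ)/def2-SVP; the energies are electronic, in the gas phase; by reaction energy is meant the difference between the separate, relaxed molecules of the two sides. At B3LYP-D3(BJ)/def2-SVP this step's reaction energy is -56.0 kcal/mol; at ωB97M-V/def2-TZVP it is -50.5 kcal/mol: a shift of +5.5 kcal/mol. Within the class, over 134 counted steps, the same change of level shifts the reaction energy by +5.1 kcal/mol in the median, by +3.1 kcal/mol to +5.7 kcal/mol in eight of ten; this step, one of those counted, lies inside that span. For a further step in this class, the estimate of the reaction energy at ωB97M-V/def2-TZVP is the value at B3LYP-D3(BJ)/def2-SVP plus 5.1 kcal/mol, give or take 2.0 kcal/mol (how far that span reaches from its median); the margin is on the shift between the two levels alone, not on how accurate either level is. This step by the rule: -56.0 kcal/mol plus 5.1 kcal/mol comes to -50.9 kcal/mol; at ωB97M-V/def2-TZVP the calculation gives -50.5 kcal/mol; the two values lie 0.4 kcal/mol apart, inside the margin.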